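`CC(=O)/[CH:3]=[CH:4]/[CH:5]=[CH2:2].CCC[CH:7]=[O:8]`

What does the group on C3 do to the barrier of the cycloaddition of a substituted diene to butanal, and which other quantity changes from member to member with that barrier?

In every member the varied group sits directly on C3, a terminal carbon of the diene, with C4 as its neighbour in the chain. The other diene end, C2, is an unsubstituted methylene end. On the aldehyde, C7 carries the propyl chain and a hydrogen, and O8 is doubly bonded to C7. The acetyl member shows the reaction as drawn: `CC(=O)/[CH:3]=[CH:4]/[CH:5]=[CH2:2].CCC[CH:7]=[O:8]>>CCC[C@H:7]1[C@@H:3](C(C)=O)[CH:4]=[CH:5][CH2:2][O:8]1`. Its diene is `C=C/C=C/C(C)=O`, its partner is `CCCC=O` and its product is `CCC[C@@H]1OCC=C[C@@H]1C(C)=O`.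

Two bonds form in all four members: C3-C7 and C2-O8. C7-O8 drops to a single bond, as do C3-C4 and C5-C2, and C4-C5 rises to a double bond. The reacting atoms form a ring of six atoms at the transition state. The drawn product holds a ring of five carbons and O8.

The other dienes are `[CH2:2]=[CH:5]/[CH:4]=[CH:3]/SC` for the methylthio member, `[CH2:2]=[CH:5]/[CH:4]=[CH:3]/COC` for the methoxymethyl member and `[CH2:2]=[CH:5]/[CH:4]=[CH:3]/F` for the fluoro member. Only the group on C3 differs, and the members fall into two pairs by the atom bonded to C3. Two groups join C3 through carbon: the acetyl group through a carbonyl carbon, and the methoxymethyl group through a methylene with its oxygen behind it. Two join through an atom other than carbon: the methylthio group through sulfur, and the fluoro group through fluorine, which is the whole group.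

The forecaster reasoned that butanal would be the electron-poor partner and that the diene would supply the electrons. It reasoned that whatever raised the electron density of the diene should lower the barrier, and that whatever drained it should raise the barrier. The forecaster reasoned that a group on C3 would be felt strongly, since C3 would be the atom bonding to the electrophilic carbon C7. The methylthio group was expected to give the lowest barrier, since its sulfur should donate lone-pair density straight into the diene. The forecaster judged that a methylene would insulate the oxygen of the methoxymethyl group, that this group would be a mild donor, and that its barrier would come next. Fluorine should be a weak lone-pair donor but a strong inductive acceptor, and its inductive pull should give a barrier higher again. The forecaster expected that the acetyl carbonyl would draw the most density out of the diene and that it would give the highest barrier of the four.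

Now to the calculation. The setting, unless another is named: electronic energy, ωB97M-V/def2-TZVP//B3LYP-D3(BJ)/def2-SVP, the gas phase, with a barrier measured from the separated molecules. The blind forecast that the barriers would rise in the order the methylthio member, the methoxymethyl member, the fluoro member and the acetyl member does not hold: in rising order of the barrier in electronic energy above the separated molecules at ωB97M-V/def2-TZVP//B3LYP-D3(BJ)/def2-SVP in the gas phase: the acetyl member, 25.1 kcal/mol; the methoxymethyl member, 26.5 kcal/mol, and the fluoro member, 27.4 kcal/mol, and the methylthio member, 27.5 kcal/mol, about the same. The whole series covers a range of 2.4 kcal/mol between the lowest and the highest value of the barrier in electronic energy above the separated molecules at ωB97M-V/def2-TZVP//B3LYP-D3(BJ)/def2-SVP in the gas phase in the series.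

Which other quantity changes from member to member along with the barrier? The energy of the whole reaction is the first to look at. In rising order of the reaction energy in electronic energy between the separate, relaxed molecules of the two sides at ωB97M-V/def2-TZVP//B3LYP-D3(BJ)/def2-SVP in the gas phase: the fluoro member, -27.1 kcal/mol, and the methoxymethyl member, -26.4 kcal/mol, and the methylthio member, -26.2 kcal/mol, about the same; the acetyl member, -24.1 kcal/mol.

Next comes the transition state itself, with its two new bonds and the charges on the reacting atoms. The bond orders are of Wiberg's kind, in the IAO basis and the charges are IAO charges, at B3LYP-D3(BJ)/def2-SVP. Along the path, the transition state is central in all four members. C2-O8 and C3-C7 are about equally far along at the transition state of the acetyl member.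

The length of the new bond to oxygen is the next quantity. In rising order of the length of C2-O8 at the transition state: the acetyl member, 1.92 Å, and the methylthio member, 1.95 Å, about the same; the methoxymethyl member, 1.99 Å, and the fluoro member, 2.02 Å, about the same. For the new carbon-carbon bond, the optimised structures have C3-C7 measuring 2.13 Å at the transition state of the acetyl member and C3-C7 measuring 2.09 Å at the transition state of the methylthio member. The remaining two structures have C3-C7 measuring 2.06 Å at the transition state of the methoxymethyl member and C3-C7 measuring 2.04 Å at the transition state of the fluoro member.

The varied group sits on C3, and the charge on that atom at the transition state comes next. In rising order of the charge on C3 at the transition state: the methylthio member, -0.26 e; the acetyl member, -0.22 e; the methoxymethyl member, -0.15 e; the fluoro member, 0.14 e.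

The two atoms of the aldehyde carbonyl complete the comparison. The acetyl structure bears a charge of 0.19 e on C7 at the transition state of the acetyl member and a charge of -0.42 e on O8. In the methylthio structure the same atoms carry a charge of 0.17 e on C7 at the transition state of the methylthio member and a charge of -0.43 e on O8. The methoxymethyl structure has a charge of 0.17 e on C7 at the transition state of the methoxymethyl member and a charge of -0.45 e on O8. Finally, the fluoro structure has a charge of 0.16 e on C7 at the transition state of the fluoro member and a charge of -0.44 e on O8.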